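Look at what sits around the reacting atoms in `c1(ccccc1)[C@@H](CC)N(c1c(=O)c(=O)c1N(c1[c:8]([O-:9])c(ccc1)C(N(C)C)=O)C)C.c1cc(ccc1F)[CH2:3][Br:6]>>c1c(N(c2c(c(=O)c2N([C@@H](c2ccccc2)CC)C)=O)C)[c:8](c(C(=O)N(C)C)cc1)[O:9][CH2:3]c1ccc(F)cc1.[Br-:6]`. O9 carries the negative charge and hangs on ring carbon C8. The two ring neighbours of C8 carry the dimethylamide group and a nitrogen bearing a methyl group. That nitrogen links this ring to a four-membered ring with two carbonyl groups. A second nitrogen on the four-membered ring bears a methyl group and a stereocentre with ethyl and phenyl groups. On the other partner, C3 is a methylene carbon with Br6 on one side and a benzene ring on the other, and that ring has fluorine para to C3.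

The step is an SN2 attack on an alkyl halide by an aryloxide.

Reading the drawing, O9-C3 forms and C3-Br6 breaks. One new bond appears and one bond is lost, both at C3. As a chemist planning this step, I want to know four things. How long are these two bonds at the saddle point? Where does O9 stand relative to Br6 around C3? How much bonding is present in each? Which partner hands over electrons?

The calculation puts the saddle point at O9-C3 at 2.09 Å and C3-Br6 at 2.45 Å at the transition state. For scale, the reactant has C3-Br6 measuring 1.98 Å in the path's first minimum, and the product has O9-C3 at 1.44 Å at the end of the path. Around C3, the computed structure has O9-C3-Br6 at 168° in the transition structure.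

A second measure comes next: GFN2-xTB yielded both the charges and the Wiberg bond orders. The two drawn changes at C3 come out as an O9-C3 bond order of 0.29 at the transition state and a C3-Br6 bond order of 0.50. For the link between the oxygen and its ring, the computation gives a C8-O9 bond order of 1.35.

Now the electrons: which side gives, and which side receives? The substrate has given up charge at the transition state, and the fluorobenzyl bromide has taken up charge at the saddle point.

That leaves the question a chemist asks about any step: how large is the barrier?

The source of both energies and geometries is OrbMol v2 (a neural network potential). For the height, values are gas-phase electronic energy, measured from the partners' complex, where nothing else is named. The step comes out with a 13.7 kcal/mol barrier. The barrier belongs to one starting conformer. The potential was fitted to ωB97M-V with def2-TZVPD.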